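`O=c1o[cH:1][cH:9][cH:2][cH:4]1.C[C:7](C)=[CH:6]Cl>>C[C:7]1(C)[C@@H:1]2OC(=O)[C@@H:4]([CH:2]=[CH:9]2)[C@H:6]1Cl`

`O=c1o[cH:1][cH:9][cH:2][cH:4]1.C[C:7](C)=[CH:6]C=O>>C[C:7]1(C)[C@H:1]2OC(=O)[C@H:4]([CH:2]=[CH:9]2)[C@@H:6]1C=O`

One class holds both reactions shown: taken from left to right as drawn, either one is a Diels-Alder reaction of a 2-pyrone with an alkene.

One group tells the two structures apart: the chloro member carries a chlorine atom on C6 of the alkene, the formyl member a formyl group on that same carbon. On the left-hand side of each reaction stand two molecules, the pyrone and the alkene, whose other end, C7, bears two methyl groups. On the right-hand side stands one bicyclic molecule. It has two bonds that the left-hand side lacks: C4-C6 and C1-C7. Each new bond joins a pyrone ring carbon to an alkene carbon, and the ester link from C1 through the ring oxygen and the carbonyl carbon to C4 is now a bridge. No bond between two atoms is gone outright; double bonds are what go. C6-C7 drops to a single bond, C9-C1 drops to a single bond and C4-C2 drops to a single bond, while C2-C9 rises to a double bond. The changed group sits directly on C6, an atom whose bonds change. On the left C6 is a double-bonded carbon; on the right it is a ring carbon bonded to C4 and C7, with the group still on it.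

One definition serves both members: right-hand side less left-hand side, taken between the separate, relaxed molecules of the two sides; lower means further towards the negative; at 1.0 kcal/mol or less apart, two reaction energies are too close to call; the same structures, those optimised in the gas phase, are used in both media; the four reaction energies are electronic energies, computed at B3LYP-D3(BJ)/def2-SVP.

In the gas phase, -22.1 kcal/mol is computed as the reaction energy of the chloro member, -18.6 kcal/mol as that of the formyl member; the difference comes to 3.5 kcal/mol, and the lower value belongs to the chloro member.

In a conductor-like polarizable continuum model of acetonitrile the chloro member shows a reaction energy of -21.0 kcal/mol, the formyl member one of -17.6 kcal/mol; the two differ by 3.4 kcal/mol, with the chloro member the lower.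

Run the formyl member's reaction forwards and the chloro member's backwards, on paper: the energy of that exchange is the formyl member's reaction energy less the chloro member's.

Putting the conductor-like model of acetonitrile in place of the gas phase shifts the chloro member's reaction energy by +1.1 kcal/mol and the formyl member's by +1.0 kcal/mol: the difference goes from +3.5 kcal/mol to +3.4 kcal/mol, a change of 0.1 kcal/mol.

Within the class (168 counted pairs from 123 reactions), this change of medium shifts a reaction energy by 0.9 kcal/mol and the difference within a pair by 0.4 kcal/mol, median sizes; in eight pairs out of ten the difference changes by at most 0.8 kcal/mol; of 118 pairs with a lower member in the gas phase, that member is still the lower in the conductor-like model of acetonitrile in 110, the other one in none, and the call is too close in 8; this pair was itself counted for the class.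

For a pair of the class that was not counted, carry the difference in the gas phase over unchanged; eight times out of ten the difference in the conductor-like model of acetonitrile lies within 0.8 kcal/mol of that; in 110 of the 118 ranked pairs the lower member stays the same; a difference changes by 0.4 kcal/mol in the median, a reaction energy on its own shifts by 0.9 kcal/mol: at least twice as much; the 0.8 kcal/mol reflects how the differences scatter, not how accurate the continuum model is.

The rule, applied to this pair, misses by 0.1 kcal/mol, within the 0.8 kcal/mol allowed; in the gas phase as in the conductor-like model of acetonitrile, the lower reaction energy belongs to the chloro member.

How often such an estimate holds was counted on some computed cases of the class; for further cases it may hold less often.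

B3LYP-D3(BJ)/def2-SVP puts the gas-phase reaction energies too high: on the same geometries ωB97M-V/def2-TZVP gives -27.6 kcal/mol for the chloro member and -26.0 kcal/mol for the formyl member.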